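I start with the drawing and read the groups off it. Here is the trifluoromethoxy member: `CC[C:1](C)=[N+:8]=[N-:7].FC(F)(F)OC[C:2]#[CH:3]>>CC[C@:1]1(C)[N:8]=[N:7][CH:3]=[C:2]1COC(F)(F)F`. The diazo carbon C1 carries an ethyl group and a methyl group. The alkyne carbon C2 carries a methylene group, and C3 carries a hydrogen. Two bonds must form, C1-C2 and N7-C3. A ring of five atoms closes in the product.

Now the other alkyne, `[CH:3]#[C:2]CF`. The diazo compound stays as it was. A fluorine stands on the methylene group in place of the trifluoromethoxy group. I fix the position of the change: it sits one carbon away from C2, on an atom that gains no bond.

What would that change do? The forecaster reasoned that two alkyl groups on C1 would make the diazo compound rich in electrons. It reasoned that a pull through the bonds would lower the empty orbital of the alkyne and with it the barrier. It judged that a fluorine on the methylene group would pull harder than an oxygen with its trifluoromethyl group one bond further out. The forecaster expected the lone pairs of that oxygen to offset part of the pull, a mistaken premise, since the saturated methylene group keeps them out of conjugation with the alkyne. It also expected the larger trifluoromethoxy group to work against its member near the forming C1-C2 bond. So the forecaster expected the fluoro member to have the lower barrier, and it guessed a size for the gap.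

I need energies now. What follows is electronic energy at ωB97M-V/def2-TZVP on geometries from B3LYP-D3(BJ)/def2-SVP in the gas phase, with each barrier counted from the separated molecules, wherever nothing else is named. The blind forecast that the fluoro member would have the lower barrier does not hold: the barrier in electronic energy above the separated molecules at ωB97M-V/def2-TZVP//B3LYP-D3(BJ)/def2-SVP in the gas phase for the fluoro member, 11.2 kcal/mol, is higher than that for the trifluoromethoxy member, 9.6 kcal/mol. As to the size, the blind forecast of 1.3 kcal/mol for the gap by which the fluoro member would lie below the other, both barriers taken in electronic energy above the separated molecules at ωB97M-V/def2-TZVP//B3LYP-D3(BJ)/def2-SVP in the gas phase, came out 2.9 kcal/mol too large.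

I write the effect down from one member to the other: the barrier in electronic energy above the separated molecules at ωB97M-V/def2-TZVP//B3LYP-D3(BJ)/def2-SVP in the gas phase of the trifluoromethoxy member lies 1.6 kcal/mol below that of the fluoro member.

Next I open up the two transition states. By bond order is meant the Wiberg bond order in the IAO basis, at B3LYP-D3(BJ)/def2-SVP. The changed group hangs on the carbon attached to C2. The bond to ask about is C1-C2, and then N7-C3. I take each member in turn. C1-C2 and N7-C3 are about equally far along at the transition state of the trifluoromethoxy member. At the transition state of the fluoro member, C1-C2 and N7-C3 are about equally far along.

Now I set the two side by side: the two members are about the same in the C1-C2 distance, the N7-C3 distance, the share of its change in bond order that C1-C2 has made and the share of its change in bond order that N7-C3 has made, all at the transition state.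

Where on the path do they stand? The transition state is early in both members.

Where does the step end? The reaction energy in electronic energy between the separate, relaxed molecules of the two sides at ωB97M-V/def2-TZVP//B3LYP-D3(BJ)/def2-SVP in the gas phase for the fluoro member, -62.3 kcal/mol, and that for the trifluoromethoxy member, -62.9 kcal/mol, are about the same.

One check remains: how far does the effect hang on the method? I look at the geometry method on its own. The barrier in electronic energy above the separated molecules at B3LYP-D3(BJ)/def2-SVP in the gas phase for the fluoro member, 8.1 kcal/mol, is higher than that for the trifluoromethoxy member, 6.2 kcal/mol.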